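Bonds to make and break, labels on the drawing: `C(N(c1nnc(-c2ccccc2)c(-c2ccccc2)[c:5]1)C(=O)CCCCC)[CH:8]=[CH2:2]>>C(N1C[C@@H:8]([CH2:2])[c:5]2c(-c3ccccc3)c(-c3ccccc3)nnc21)(=O)CCCCC`. C8-C5 forms, and no bond breaks as drawn. C2-C8 turns into a single bond. C5 is the radical carbon, a ring carbon with no hydrogen, in a six-membered ring that holds two adjacent nitrogens. One neighbour of C5 bears a phenyl group; the other bears the amide nitrogen. That nitrogen carries a hexanoyl group and the allyl group, whose inner alkene carbon is C8 and whose terminal methylene is C2. C8 holds one hydrogen and sits one methylene away from the nitrogen. In the product, C5 and C8 belong to a new ring fused to the six-membered one, and the unpaired electron is drawn on C2. The change drawn is a closure of a five-membered ring by an aryl radical at an allyl group.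

Open questions. How far apart are C8 and C5 in the transition structure? How long is the alkene bond there? How high does the barrier lie, and where does the step finish?

The saddle point has C8-C5 of length 2.32 Å at the saddle point. The alkene bond gets a C2-C8 distance of 1.32 Å in the path's first minimum and a C2-C8 distance of 1.34 Å in the transition structure. Beside these stand a C2-C8 distance of 1.49 Å at the path's end and a C8-C5 distance of 1.52 Å in the path's last minimum.

Now the energies: gas-phase electronic energy is meant, counted from the reactant-side minimum. The source of both geometries and energies is a neural network potential named OrbMol v2. How high is the climb? The computation returns a barrier of 2.9 kcal/mol. And the product side comes with a reaction energy of -33.6 kcal/mol, between the two end minima. The path was followed from one starting conformer. The potential was trained to match ωB97M-V with def2-TZVPD.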